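The forecaster could see the two structures, the bonds that change, the level of theory and the medium, and it could see no energy, no length and no charge. A chemist at the desk starts from the same drawing. The step as drawn is `CC(=O)c1cccc([C:2]#[N+:1][S-:6])c1.Br[C:9]#[CH:5]>>CC(=O)c1cccc(-[c:2]2[n:1][s:6][c:9](Br)[cH:5]2)c1`. The step drawn here, read from left to right, is a 1,3-dipolar cycloaddition of a nitrile sulfide to an alkyne. Partner A is `CC(=O)c1cccc([C:2]#[N+:1][S-:6])c1`, which bears N1, C2 and S6, and partner B is `[CH:5]#[C:9]Br`, which bears C5 and C9.

Read the left side from the ring outward. In partner A a benzene ring carries an acetyl group and, meta to it, a chain of three atoms: C2, N1 and S6, with a formal plus charge on N1 and a formal minus charge on S6. A triple bond joins C2 to N1. Partner B is a short molecule: C5 carries a hydrogen, C9 carries a bromine, and a triple bond joins them. On the right side the acetyl group and the benzene ring are untouched. The new ring is five-membered, with nitrogen and sulfur side by side and bromine on the carbon next to sulfur. C2 and S6 are the two ends of the chain, and C5 and C9 are the two alkyne carbons, so two bonds form: C2-C5 and S6-C9.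

From this drawing the forecaster reasoned that a nitrile sulfide would be a reactive dipole. It expected a low barrier above the complex of the two partners, with some cost for bending two linear molecules. The forecaster reasoned that bromine would polarise the alkyne and make C5 the electrophilic end, a match for C2, but in this pairing it mistook C2 for the nucleophilic end, which in a nitrile sulfide is the sulfur. It also thought that the carbon-carbon contact would be the stronger one, so C2-C5 should be the shorter of the two forming bonds at the saddle point. The forecaster argued that S6-C9 would stay long because of the large size of sulfur. The forecaster assumed that forming the new ring would give off a great deal of heat, and it concluded that the transition state would be early, with both forming bonds still far from their final lengths.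

The calculation can now be asked what the path looks like. The path has a single stage. How high is the climb? What follows is enthalpy at ωB97X-D/def2-TZVP on geometries from B3LYP-D3(BJ)/def2-SVP in the gas phase wherever nothing else is named, with each barrier counted from the complex of the two partners. A first look, from the separated molecules, gives a 7.9 kcal/mol barrier in electronic energy above the separated molecules at B3LYP-D3(BJ)/def2-SVP in the gas phase. For the climb out of the complex, the calculation arrives at a 17.1 kcal/mol barrier in enthalpy above the complex of the two partners at ωB97X-D/def2-TZVP//B3LYP-D3(BJ)/def2-SVP in the gas phase. The blind forecast of 12.0 kcal/mol for the barrier in enthalpy above the complex of the two partners at ωB97X-D/def2-TZVP//B3LYP-D3(BJ)/def2-SVP in the gas phase came out 5.1 kcal/mol too low.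

What goes into that climb? The electronic distortion energy of partner B at B3LYP-D3(BJ)/def2-SVP in the gas phase, 8.6 kcal/mol, is smaller than that of partner A, 11.5 kcal/mol. Set against these two costs is an electronic interaction energy of -12.1 kcal/mol between the two distorted partners at the transition state at B3LYP-D3(BJ)/def2-SVP in the gas phase. The whole step then shows a reaction energy in enthalpy between the minima at the two ends of the path at ωB97X-D/def2-TZVP//B3LYP-D3(BJ)/def2-SVP in the gas phase that comes to -83.5 kcal/mol.

Now the geometry of the saddle point, where the two new bonds are being made. The optimised structure has a C2-C5 distance of 2.33 Å at the transition state. The forecast of 2.25 Å for C2-C5 came out 0.08 Å too short, which counts as a hit. The sulfur side has an S6-C9 distance of 2.78 Å. On this contact, the forecast of 2.60 Å for S6-C9 came out 0.18 Å too short. The two bonds end up at the other end of the path, with a C2-C5 distance of 1.44 Å at the product end of the path and an S6-C9 distance of 1.73 Å.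

Next come the electrons in these bonds. By bond order is meant the Wiberg bond order in the IAO basis, by charge the IAO charge, at B3LYP-D3(BJ)/def2-SVP. In the frontier orbitals, the gap from the HOMO of partner A to the LUMO of partner B at B3LYP-D3(BJ)/def2-SVP, 5.9 eV, is larger than the gap from the HOMO of partner B to the LUMO of partner A at B3LYP-D3(BJ)/def2-SVP, 5.1 eV. Between the partners, partner A has given up 0.07 e of charge at the transition state, and partner B has taken up 0.07 e of charge at the transition state. The sulfur end of partner A carries -0.08 e on S6 at the reactant end of the path and then 0.05 e on S6 at the transition state.

How far have the bonds come at the top of the climb? The two new ones stand at a C2-C5 bond order of 0.22 and an S6-C9 bond order of 0.20. In the two triple bonds of the drawing the calculation has a C2-N1 bond order of 2.16 and a C5-C9 bond order of 2.61. At the transition state, C2-C5 and S6-C9 are about equally far along. The two forming bonds have made 17% of their change in bond order on average at the transition state. The blind forecast that the transition state would be early holds: the saddle point is early.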